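`O=C(C(F)(F)F)/[CH:7]=[S+:8]/[O-:1].C1COC(C[C:6]#[CH:9])O1`

We start at the board with the ring of five atoms in which the bonds change: C7, S8, O1, C9 and C6. Three of these, C7, S8 and O1, belong to one molecule, and the remaining two, C6 and C9, are the carbons of the triple bond in the other. Here is the step as drawn: `O=C(C(F)(F)F)/[CH:7]=[S+:8]/[O-:1].C1COC(C[C:6]#[CH:9])O1>>O=C(C(F)(F)F)[C@H:7]1[S:8][O:1][CH:9]=[C:6]1CC1OCCO1`. The step drawn here, read from left to right, is a 1,3-dipolar cycloaddition of a sulfine (a thiocarbonyl oxide) to an alkyne. This sulfine has two forms, and this step starts from the one with the larger group on carbon across from the oxygen; its barrier and reaction energy count from that form alone.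

Let us read the left side slowly. C7 carries one hydrogen and a carbonyl group, and the carbon of that carbonyl group bears a trifluoromethyl group. C7 is double-bonded to S8, S8 has a formal positive charge, and O1, bonded to S8, has a formal negative charge. In the other molecule, C9 is the terminal carbon and carries a hydrogen, while C6 carries a methylene group. That methylene group leads on to a five-membered ring with two oxygen atoms.

Now the right side. Two bonds form, C7-C6 and O1-C9, and these close the ring. C7-S8 drops to a single bond. The new ring runs C7, S8, O1, C9, C6 and back to C7, with C6-C9 drawn as a double bond.

We want a height and a place on the path from the calculation, and we agree on terms now: what follows is electronic energy at B3LYP-D3(BJ)/def2-SVP in the gas phase, with each barrier counted from the complex of the two partners, wherever nothing else is named. For the bonds, bond orders are Wiberg bond orders in the IAO basis. The path has a single stage.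

Where on that path does the transition state lie? The transition state lies at 39% of the stretch of the path in which the bonds change. How high is the barrier we have to cross there? The climb comes out as a 19.8 kcal/mol barrier above the complex of the two partners, in electronic energy at B3LYP-D3(BJ)/def2-SVP in the gas phase, beside a 29.0 kcal/mol barrier above the complex of the two partners, in electronic energy at ωB97M-V/def2-TZVP//B3LYP-D3(BJ)/def2-SVP in the gas phase. How far have the two forming bonds come at that transition state? Early or late is judged here by the bond orders: on average the two forming bonds have come 33% of their way at the transition state (early under 40%, late over 60%), which makes it early; the place on the way, in per cent of the stretch, is a second measure.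

Let us put C7-C6 and O1-C9 on the board and walk on along the path: the point at 51% of the stretch of the path in which the bonds change has an electronic energy at B3LYP-D3(BJ)/def2-SVP in the gas phase of 16.8 kcal/mol above the complex of the two partners, with 2.17 Å for C7-C6 (bond order 0.48), 1.87 Å for O1-C9 (0.57). Then we look at C7 and C6, and at O1 and C9, once again: the point at 97% of that stretch has an energy of -36.8 kcal/mol, with 1.64 Å for C7-C6 (bond order 0.92), 1.40 Å for O1-C9 (1.04). At 97% of that stretch the path is not yet at its end: the energy there lies 17.7 kcal/mol above the minimum at the product end of the path. The calculation gives a reaction energy that comes to -54.5 kcal/mol between the minima at the two ends of the path, in electronic energy at B3LYP-D3(BJ)/def2-SVP in the gas phase. A basis as small as def2-SVP describes oxidised sulfur poorly. On the same geometries the more reliable ωB97M-V/def2-TZVP gives this step a reaction energy of -46.1 kcal/mol.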